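Put yourself in the forecaster's seat, with nothing but the drawings in front of you. The forecaster thought at once of a ring closure in which a conjugated triene joins its two ends. Here is the open chain, `N#C[C:6](/[CH:3]=[CH:9]\[CH:2]=[CH2:8])=[CH2:5]`, and here is the ring, `N#C[C:6]1=[CH:3][CH:9]=[CH:2][CH2:8][CH2:5]1`. What can you read off them yourself? C5 and C8 are the two methylene ends. C6 bears the cyano group and is joined to C5. C8-C5 forms, so a six-membered ring closes. C8-C2, C9-C3 and C6-C5 are drawn double in the chain and single in the ring, while C2-C9 and C3-C6 go the other way.

How high would the climb be? The forecaster reasoned that the chain would have to bring its two ends toward each other. It expected the cyano group to polarize the double bond at C5 and to stabilize the delocalized transition state somewhat. The forecaster concluded that the barrier should therefore lie a little below that of the triene without a substituent.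

Where along the way would the saddle point sit? The forecaster pictured a roughly symmetric transition state, and it expected the new bond to be still long there. It judged that the changes in bond order would stand near their midpoint, so it guessed a central position. The forecaster thought that the cyano group might stretch the forming bond marginally.

Now turn to the calculation. One point of convention before any bond order: the charges are IAO charges and the bond orders are of Wiberg's kind, in the IAO basis, at B3LYP-D3(BJ)/def2-SVP. As for the course of the closure, the path runs in one stage. The saddle point found by the calculation carries a single imaginary frequency of 526i cm-1. There the calculation gives C8-C5 at 2.28 Å at the transition state, with a bond order of 0.40 for C8-C5. What about the three bonds drawn double in the chain? The calculation gives a bond order of 1.51 for C8-C2, a bond order of 1.48 for C9-C3 and a bond order of 1.42 for C6-C5. For the two drawn single in the chain it gives a bond order of 1.39 for C2-C9 and a bond order of 1.32 for C3-C6. How far has the new bond come? By the calculation, C8-C5 has made 39% of its change in bond order.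

Next you need energies, and they need a convention too: what follows is electronic energy with zero-point energy at ωB97M-V/def2-TZVP on geometries from B3LYP-D3(BJ)/def2-SVP in the gas phase wherever nothing else is named, with each barrier counted from the reactant at its lowest located minimum. For the climb the calculation gives a barrier of 26.4 kcal/mol in electronic energy with zero-point energy above the reactant at its lowest located minimum at ωB97M-V/def2-TZVP//B3LYP-D3(BJ)/def2-SVP in the gas phase. For the closure as a whole it gives a reaction energy of -21.8 kcal/mol in electronic energy with zero-point energy between the separate, relaxed molecules of the two sides at ωB97M-V/def2-TZVP//B3LYP-D3(BJ)/def2-SVP in the gas phase.

Now go through the guesses one at a time. On the height of the climb: the blind forecast of 28.0 kcal/mol for the barrier in electronic energy with zero-point energy above the reactant at its lowest located minimum at ωB97M-V/def2-TZVP//B3LYP-D3(BJ)/def2-SVP in the gas phase came out 1.6 kcal/mol too high, which counts as a hit. On the distance between the two methylene ends: the blind forecast of 2.15 Å for C8-C5 at the transition state came out 0.13 Å too short, which counts as a hit. On where the saddle point sits: the blind forecast that the transition state would be central does not hold: the transition state is early.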